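Notes to self on `C#[C:5][CH2:8][C:1](N)=[O:4]>>C#[C:5][O:4][C:1](N)=[CH2:8]`. Start with what is drawn. In `C#[C:5][CH2:8][C:1](N)=[O:4]` the methylene carbon C8 sits between two groups: on one side the ethynyl group, attached through C5, on the other the amide carbon C1. C1 carries the amino group and the carbonyl oxygen O4. In `C#[C:5][O:4][C:1](N)=[CH2:8]` the ethynyl group hangs on O4, and C8 is a terminal methylene end.

So four bonds are in play. O4-C5 forms. C8-C5 breaks. C1-C8 rises to a double bond. C1-O4 drops to a single bond. The reacting atoms C1, O4, C5 and C8 make a ring of four atoms at the transition state, with C5 passing from C8 over to O4.

What would one expect without any numbers? The forecaster pictured C5 bridging C8 and O4 in a single four-centre arrangement, so it expected one saddle point with no intermediate. The forecaster argued that a migrating ethynyl carbon cannot invert, so this shift should be of the poorly allowed kind and the climb should be very costly. The forecaster thought that the amino group would help somewhat by making O4 keener to attack C5, and it thought that a linear carbon could hold partial bonds to two partners. The forecaster judged that neither effect would remove the handicap of the four-membered arrangement. On timing, the forecaster reasoned that C8-C5 would have to stretch a good way before O4 could reach C5, so the break should run ahead of the new bond. The forecaster assumed an ethynyl group only weakly held at the saddle point, so it expected a late transition state.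

Conventions, so I do not trip over them when rereading: what follows is electronic energy at B3LYP-D3(BJ)/def2-SVP in the gas phase wherever nothing else is named, with each barrier counted from the minimum at the reactant end of the path. Also, bond orders are Wiberg bond orders in the IAO basis and charges are IAO charges.

Now walk the path from the reactant end. The thing to watch is how C5 is shared between its old partner and its new one. In the middle of the bond changes the calculation gives this situation: at 50% of the stretch of the path in which the bonds change the electronic energy at B3LYP-D3(BJ)/def2-SVP in the gas phase is 79.3 kcal/mol above the minimum at the reactant end of the path, with O4-C5 at 1.54 Å (bond order 0.68), C8-C5 at 1.72 Å (0.80).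

Where does the top lie? According to the calculation, the transition state comes at 66% of the stretch of the path in which the bonds change. On the position: the blind forecast that the transition state would be late holds: judged by how far the bond changes have come, the transition state is late.

How high is that top? The calculation gives a barrier of 85.7 kcal/mol in electronic energy above the minimum at the reactant end of the path at B3LYP-D3(BJ)/def2-SVP in the gas phase. A single-point energy on the same geometry gives a barrier of 87.6 kcal/mol in electronic energy above the minimum at the reactant end of the path at ωB97M-V/def2-TZVP//B3LYP-D3(BJ)/def2-SVP in the gas phase. On the height: the blind forecast of 62.0 kcal/mol for the barrier in electronic energy above the minimum at the reactant end of the path at B3LYP-D3(BJ)/def2-SVP in the gas phase came out 23.7 kcal/mol too low.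

Next, look at the product side, where C5 should be settling on oxygen. There, at 96% of the stretch of the path in which the bonds change the electronic energy at B3LYP-D3(BJ)/def2-SVP in the gas phase is 64.8 kcal/mol above the minimum at the reactant end of the path, with O4-C5 at 1.34 Å (bond order 1.06), C8-C5 at 2.25 Å (0.08).

Which of the two bonds at C5 moves when? The calculation finds that O4-C5 reaches half of its change at 42% of the stretch of the path in which the bonds change, while C8-C5 reaches half of its change at 66% of that stretch. On the sequence: the blind forecast that C8-C5 would change before O4-C5 along the path does not hold: along the path C8-C5 lags behind O4-C5.

Last question, whether the path has any break in it. On the shape: the forecast that the path would run in one stage holds: the path has a single stage.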